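Student: What has to change, bond by bond, in this reaction: `COC(=O)[c:1]1nc[cH:8][n:7][n:3]1.CC(C)[C:2]#[CH:6]>>COC(=O)[c:1]1nc[cH:8][cH:6][c:2]1C(C)C.[N:7]#[N:3]`?

Tutor: Two bonds have to be made, C1-C2 and C8-C6, and two have to be broken, C1-N3 and N7-C8. The step drawn here, read from left to right, is a Diels-Alder reaction of a triazine or pyridazine with an alkyne in which dinitrogen leaves in the same kinetic step. From the saddle point the path followed at this level leads down to the aromatic ring and dinitrogen and passes the bicyclic adduct's geometry without stopping at a minimum.

Look at the ring partner now. `COC(=O)[c:1]1nc[cH:8][n:7][n:3]1` is a six-membered ring of three carbons and three nitrogens. C1 and C8 are joined through two routes of two atoms each: N3 and N7 on one route, and an unlabelled nitrogen and an unlabelled carbon bearing hydrogen on the other. C1 carries the methyl ester group, attached through the ester carbon, and C8 carries a hydrogen.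

The other partner, `[CH:6]#[C:2]C(C)C`, is an alkyne with a triple bond between C2 and C6. C2 carries the isopropyl group, and C6 carries a hydrogen. In the drawing, C2 ends up bonded to C1, and C6 ends up bonded to C8.

The new ring in `COC(=O)[c:1]1nc[cH:8][cH:6][c:2]1C(C)C` has six members and one nitrogen: C1, C2, C6, C8 and the two unlabelled atoms. On it, the ester group on C1 and the isopropyl group on C2 stand on neighbouring atoms. C2-C6, drawn triple in the alkyne, is a ring bond here. N3 and N7, neighbours in the starting ring, leave that ring as `N#N`, drawn with a triple bond between them.

Every structure stays as optimised in the gas phase; a solvent model changes the energy alone; as its zero a barrier has the separated molecules; all barriers rest on electronic energies from B3LYP-D3(BJ)/def2-SVP. In a conductor-like polarizable continuum model of acetonitrile this step's barrier is 16.8 kcal/mol; in the SMD (solvation model based on density) continuum model of acetonitrile it is 17.8 kcal/mol, a shift of +1.0 kcal/mol with the change of model. Taking the 208 counted steps of the class together, the barrier shifts by a median of +0.9 kcal/mol, in eight of ten steps by +0.4 kcal/mol to +1.4 kcal/mol; this step, itself counted, lies within that span. As for a further step of this class, its barrier in the conductor-like model of acetonitrile plus 0.9 kcal/mol stands for the one in the SMD model of acetonitrile; the margin that goes with the estimate is 0.5 kcal/mol, the span's greatest distance from the median; the margin speaks of the shift alone and leaves open whether either model is right; more than half of the median shift is margin here (0.5 kcal/mol of 0.9 kcal/mol): the direction carries to a further step, the size much less so. On the present step 16.8 kcal/mol plus 0.9 kcal/mol comes out at 17.7 kcal/mol, beside 17.8 kcal/mol computed in the SMD model of acetonitrile, and that leaves 0.1 kcal/mol, inside the margin; with nothing added the gap would be 1.0 kcal/mol.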